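`CS(=O)(=O)[C:1]([CH:5]=[CH2:7])=[CH2:8].C[C:6](C(=O)C(F)(F)F)=[CH2:2]`

I start with the groups. C1 carries the methylsulfonyl group and is bonded to C5 and C8. C1-C8 is a double bond, and so is C7-C5. C6 carries a methyl group and a trifluoroacetyl group, and it is doubly bonded to C2. I write the step out: `CS(=O)(=O)[C:1]([CH:5]=[CH2:7])=[CH2:8].C[C:6](C(=O)C(F)(F)F)=[CH2:2]>>CS(=O)(=O)[C:1]1=[CH:5][CH2:7][CH2:2][C@@:6](C)(C(=O)C(F)(F)F)[CH2:8]1`.

I commit to the bonds. C7-C2 forms and C8-C6 forms. The product has a six-membered ring. The saddle point is exo, with the trifluoroacetyl carbonyl group s-cis to the C6-C2 double bond.

As drawn, from left to right, this step is a Diels-Alder reaction.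

How high is the barrier? The forecaster reasoned that the sulfonyl group drained the diene and that the trifluoromethyl ketone drained the dienophile. To the forecaster the pairing was poor. The forecaster argued that C8-C6 had to form at a carbon with both a methyl and an acyl group. The forecaster expected a barrier above that of an unactivated pair.

And the reaction energy? The forecaster reasoned that turning two pi bonds into two sigma bonds in a six-membered ring would release much energy. The forecaster expected the new quaternary centre and the lost conjugation of the ketone to give some of that back.

Now I need a height. Here the level is ωB97M-V/def2-TZVP//B3LYP-D3(BJ)/def2-SVP in the gas phase, energies are told in electronic energy and a barrier is measured from the separated molecules, save where something else is named. I begin with the bare electronic energy, where the calculation has a 13.6 kcal/mol barrier at ωB97M-V/def2-TZVP//B3LYP-D3(BJ)/def2-SVP in the gas phase, in electronic energy, above the separated molecules. The blind forecast of 27.0 kcal/mol for the barrier in electronic energy above the separated molecules at ωB97M-V/def2-TZVP//B3LYP-D3(BJ)/def2-SVP in the gas phase came out 13.4 kcal/mol too high.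

I move through the kinds of energy. Zero-point energy brings a 15.4 kcal/mol barrier at ωB97M-V/def2-TZVP//B3LYP-D3(BJ)/def2-SVP in the gas phase, in electronic energy with zero-point energy, above the separated molecules. Enthalpy brings a 14.7 kcal/mol barrier at ωB97M-V/def2-TZVP//B3LYP-D3(BJ)/def2-SVP in the gas phase, in enthalpy, above the separated molecules. Then I take free energy, with a 29.4 kcal/mol barrier at ωB97M-V/def2-TZVP//B3LYP-D3(BJ)/def2-SVP in the gas phase, in free energy (harmonic, 1 atm), above the separated molecules.

The treatment of low modes after Grimme places each vibration's entropy between that of a harmonic oscillator and that of a free rotor, nearer the rotor the softer the vibration, and it keeps zero-point energy and enthalpy harmonic. That treatment yields a 30.2 kcal/mol barrier at ωB97M-V/def2-TZVP//B3LYP-D3(BJ)/def2-SVP in the gas phase, in free energy (low modes after Grimme, 1 atm), above the separated molecules.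

The standard state is my next switch. The harmonic route gives a 27.5 kcal/mol barrier at ωB97M-V/def2-TZVP//B3LYP-D3(BJ)/def2-SVP in the gas phase, in free energy (harmonic, 1 M), above the separated molecules.

Now I keep the geometries and switch the level. One set of structures, the saddle point and the minima on both sides as optimised at B3LYP-D3(BJ)/def2-SVP, gives a barrier in electronic energy above the separated molecules in the gas phase of 4.6 kcal/mol at B3LYP-D3(BJ)/def2-SVP, 5.4 kcal/mol at B3LYP-D3(BJ)/6-31G(d), 10.6 kcal/mol at B3LYP-D3(BJ)/def2-TZVP, 9.0 kcal/mol at M06-2X/6-31G(d) and 13.6 kcal/mol at ωB97M-V/def2-TZVP.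

Continuum solvent comes last. The barrier, counted from the separated molecules, moves by 0.4 kcal/mol on the way from the gas phase into the SMD (solvation model based on density) continuum model of acetonitrile, at B3LYP-D3(BJ)/def2-SVP, in electronic energy: the two values count as about the same.

Where does the step lead? The step has a reaction energy of -38.0 kcal/mol at ωB97M-V/def2-TZVP//B3LYP-D3(BJ)/def2-SVP in the gas phase, in electronic energy, between the minima at the two ends of the path. I get a reaction energy of -49.0 kcal/mol at ωB97M-V/def2-TZVP//B3LYP-D3(BJ)/def2-SVP in the gas phase, in electronic energy, between the separate, relaxed molecules of the two sides. The blind forecast of -36.0 kcal/mol for the reaction energy in electronic energy between the separate, relaxed molecules of the two sides at ωB97M-V/def2-TZVP//B3LYP-D3(BJ)/def2-SVP in the gas phase came out 13.0 kcal/mol too high.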